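The starting ring is `CC(=O)O[C:9]1=[CH:2][CH2:6][O:4][S@@:5](=O)[CH2:1]1`. Six atoms close it: C1, C9, C2, C6, O4 and S5. S5 is bonded to C1 and to O4 in the ring, and it carries a further oxygen outside the ring. O4 is bonded to C6, and C6 is bonded to C2. C2 has a double bond to C9. C1 and C6 carry two hydrogens each, and C2 carries one. C9 bears the ester group, attached through its oxygen, and C9 is also bonded to C1.

Which bonds change? The reaction as drawn is `CC(=O)O[C:9]1=[CH:2][CH2:6][O:4][S@@:5](=O)[CH2:1]1>>CC(=O)O[C:9]([CH:2]=[CH2:6])=[CH2:1].O=[S:5]=[O:4]`. Two bonds break: C1-S5 and C6-O4. The products are the diene `[CH2:6]=[CH:2][C:9](=[CH2:1])OC(C)=O` and sulfur dioxide, `O=[S:5]=[O:4]`. In the drawing, C1-C9 rises to a double bond, C2-C6 rises to a double bond, C9-C2 drops to a single bond, and O4-S5 rises to a double bond.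

Where, then, is the fork? Both paths break the same two bonds and end in the same two products. They go by two names, exo and endo, and in each the reacting atoms form a ring of six atoms at the transition state.

Which of the two should have the lower barrier? The forecaster reasoned that the sulfinyl oxygen of the endo shape could attract the pi system of the emerging diene. The forecaster thought that the exo shape would put the sulfur lone pair over the diene and would lose that attraction. The ester group on C9 was thought to trim the endo advantage. The forecaster expected that the endo path would have the lower barrier and that the gap would be a trimmed one.

What follows is electronic energy at ωB97M-V/def2-TZVP on geometries from B3LYP-D3(BJ)/def2-SVP in the gas phase wherever nothing else is named, with each barrier counted from the reactant at its lowest located minimum. The blind forecast that the endo path would have the lower barrier holds: the barrier in electronic energy above the reactant at its lowest located minimum at ωB97M-V/def2-TZVP//B3LYP-D3(BJ)/def2-SVP in the gas phase on the endo path, 24.9 kcal/mol, is lower than that on the exo path, 26.3 kcal/mol. Concerning the size of the gap, the blind forecast of 1.5 kcal/mol for the gap by which the endo path would lie below the other, both barriers taken in electronic energy above the reactant at its lowest located minimum at ωB97M-V/def2-TZVP//B3LYP-D3(BJ)/def2-SVP in the gas phase, came out 0.1 kcal/mol too large, which counts as a hit.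

In the calculation, the barrier in electronic energy above the reactant at its lowest located minimum at ωB97M-V/def2-TZVP//B3LYP-D3(BJ)/def2-SVP in the gas phase of the exo path lies 1.4 kcal/mol above that of the endo path. The endo path is favoured over the exo path, of the paths computed. On the product side, the reaction energy in electronic energy between the separate, relaxed molecules of the two sides at ωB97M-V/def2-TZVP//B3LYP-D3(BJ)/def2-SVP in the gas phase on the endo path, 10.6 kcal/mol, and that on the exo path, 10.6 kcal/mol, are about the same.

How do the two transition states compare in shape? The optimised saddle point of the exo path has C1-S5 at 2.30 Å and C6-O4 at 1.96 Å at the exo transition state. The optimised saddle point of the endo path has C1-S5 at 2.18 Å and C6-O4 at 1.97 Å at the endo transition state.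

How far has each path come at that point? By bond order is meant the Wiberg bond order in the IAO basis, at B3LYP-D3(BJ)/def2-SVP. The transition state is central in both paths. Beyond that, the two paths are about the same in the C6-O4 distance and the mean share of their change in bond order that the two breaking bonds have made, all at the transition state. Another measure separates the two: the synchronicity at the exo transition state, 0.97, is larger than that at the endo transition state, 0.89.

How does the barrier go with the C1-S5 distance at the transition state?

In this pair the lower barrier in electronic energy above the reactant at its lowest located minimum at ωB97M-V/def2-TZVP//B3LYP-D3(BJ)/def2-SVP in the gas phase goes with the shorter C1-S5 distance at the transition state.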